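Which bonds change in the step `O=[S:5]1(=O)[CH2:9][C:2](c2ccccc2Cl)=[C:1](C(F)(F)F)[CH2:6]1>>O=[S:5]=O.FC(F)(F)[C:1]([C:2](c1ccccc1Cl)=[CH2:9])=[CH2:6]`, and what barrier does the calculation give for it? C9-S5 and C6-S5 are the two bonds that must break, and the drawing has no bond forming between atoms that start unbonded. The step drawn here, read from left to right, is a cheletropic loss of sulfur dioxide from a 3-sulfolene to a diene. The reactant `O=[S:5]1(=O)[CH2:9][C:2](c2ccccc2Cl)=[C:1](C(F)(F)F)[CH2:6]1` is a five-membered ring of S5, C9, C2, C1 and C6, in which S5 carries two oxygens as double bonds and is joined to the methylene carbons C9 and C6. C2 and C1 are the alkene carbons of the ring, C2 bonded to C9 and C1 to C6. C2 bears a phenyl ring with a chlorine on the carbon next to the point of attachment, and C1 bears the trifluoromethyl group. As drawn, C9-S5 lies next to the carbon with the aryl group and C6-S5 next to the carbon with the trifluoromethyl group. Two molecules come out of the step. S5 departs as sulfur dioxide, `O=S=O`. The four carbons C9, C2, C1 and C6 form the open-chain diene `[CH2:9]=[C:2]([C:1](=[CH2:6])C(F)(F)F)c1ccccc1Cl`, with C9 and C6 as its methylene ends. In it C9-C2 rises to a double bond and C1-C6 rises to a double bond, while C2-C1 drops to a single bond. No structure was relaxed in a solvent model: each such model acts on the gas-phase geometries as they are; the zero of every barrier is the reactant at its lowest located minimum; every barrier here is an electronic energy at B3LYP-D3(BJ)/def2-SVP. In the gas phase this step's barrier is 20.5 kcal/mol; in a conductor-like polarizable continuum model of toluene it is 21.4 kcal/mol, a shift of +0.9 kcal/mol with the change of medium. Looking at all 494 counted steps of this class, the barrier shifts by a median of +0.7 kcal/mol, in eight of ten steps by +0.1 kcal/mol to +1.2 kcal/mol; this step is one of the counted; it lies within that span. When a further step of the class is taken up, the barrier in the conductor-like model of toluene is estimated as the one in the gas phase plus 0.7 kcal/mol; the margin that goes with the estimate is 0.6 kcal/mol, the span's greatest distance from the median; the margin takes up the spread of the shift: how near a continuum model comes to a real solvent is another matter; at 0.6 kcal/mol the margin is over half of the median's 0.7 kcal/mol: the rule says which way the barrier shifts rather than how far. For the step at hand, 20.5 kcal/mol plus 0.7 kcal/mol gives 21.2 kcal/mol; the barrier computed in the conductor-like model of toluene is 21.4 kcal/mol; the gap, 0.2 kcal/mol, lies inside the margin; had nothing been added, 0.9 kcal/mol would lie between the two. On the same geometries the more reliable ωB97M-V/def2-TZVP gives this step a gas-phase barrier of 34.5 kcal/mol.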